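`FC(F)(F)/[CH:3]=[CH:5]/[CH:2]=[CH2:6].COC(=O)[CH:8]=[CH2:4]`

Six carbon atoms make up the ring in which the bonds change: C3, C5, C2 and C6 of the diene `[CH2:6]=[CH:2]/[CH:5]=[CH:3]/C(F)(F)F`, and C4 and C8 of the acrylate `[CH2:4]=[CH:8]C(=O)OC`. C3 carries the trifluoromethyl group and C8 the ester group. C6-C4 forms and C3-C8 forms. C6-C2, C5-C3 and C4-C8 each drop to a single bond, and C2-C5 rises to a double bond. The product `COC(=O)[C@@H]1CCC=C[C@@H]1C(F)(F)F` is a cyclohexene with the two groups on neighbouring carbons. The transition state is endo, with the diene s-cis.

How high is this saddle point, and which number is meant by that? A convention has to come before any answer: barriers are counted from the separated molecules; unless something else is named they are given in electronic energy, in the gas phase, at ωB97M-V/def2-TZVP//B3LYP-D3(BJ)/def2-SVP.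

What is the bare climb? The calculation finds a barrier of 16.3 kcal/mol in electronic energy above the separated molecules at ωB97M-V/def2-TZVP//B3LYP-D3(BJ)/def2-SVP in the gas phase.

What does the zero-point energy do to it? With that term included the result is a barrier of 18.3 kcal/mol in electronic energy with zero-point energy above the separated molecules at ωB97M-V/def2-TZVP//B3LYP-D3(BJ)/def2-SVP in the gas phase.

What comes next on the ladder? The enthalpy of activation is the difference in heat content between the saddle point and the starting molecules, thermal terms included. For this step it appears as a barrier of 17.4 kcal/mol in enthalpy above the separated molecules at ωB97M-V/def2-TZVP//B3LYP-D3(BJ)/def2-SVP in the gas phase.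

And the free energy? The harmonic treatment yields a barrier of 32.5 kcal/mol in free energy (harmonic, 1 atm) above the separated molecules at ωB97M-V/def2-TZVP//B3LYP-D3(BJ)/def2-SVP in the gas phase. Seen from the geometry's own level, going from electronic energy to free energy (harmonic, 1 atm) at B3LYP-D3(BJ)/def2-SVP in the gas phase raises the barrier, counted from the separated molecules, by 16.1 kcal/mol.

How are the low modes handled? Treating them after Grimme leads to a barrier of 32.9 kcal/mol in free energy (low modes after Grimme, 1 atm) above the separated molecules at ωB97M-V/def2-TZVP//B3LYP-D3(BJ)/def2-SVP in the gas phase.

Which standard state is meant? At the other standard state the computed value is a barrier of 31.0 kcal/mol in free energy (low modes after Grimme, 1 M) above the separated molecules at ωB97M-V/def2-TZVP//B3LYP-D3(BJ)/def2-SVP in the gas phase.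

What do other levels make of the same geometries? Side by side, the barrier in electronic energy above the separated molecules in the gas phase, always with the saddle point and the minima on both sides as optimised at B3LYP-D3(BJ)/def2-SVP, comes to 8.2 kcal/mol at B3LYP-D3(BJ)/def2-SVP, 8.1 kcal/mol at B3LYP-D3(BJ)/6-31G(d), 6.7 kcal/mol at PBE0-D3(BJ)/def2-SVP and 16.3 kcal/mol at ωB97M-V/def2-TZVP. Against the geometry's own level, in electronic energy in the gas phase, the change from B3LYP-D3(BJ)/def2-SVP to B3LYP-D3(BJ)/6-31G(d)//B3LYP-D3(BJ)/def2-SVP moves the barrier, counted from the separated molecules, by 0.1 kcal/mol, which counts as about the same. For the other functional, in electronic energy in the gas phase, the change from B3LYP-D3(BJ)/def2-SVP to PBE0-D3(BJ)/def2-SVP//B3LYP-D3(BJ)/def2-SVP lowers the barrier, counted from the separated molecules, by 1.5 kcal/mol.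

What does a surrounding medium change? For acetonitrile, going from the gas phase to the SMD (solvation model based on density) continuum model of acetonitrile at B3LYP-D3(BJ)/def2-SVP, in electronic energy, moves the barrier, counted from the separated molecules, by 0.3 kcal/mol, which counts as about the same. For toluene, going from the gas phase to the SMD (solvation model based on density) continuum model of toluene at B3LYP-D3(BJ)/def2-SVP, in electronic energy, moves the barrier, counted from the separated molecules, by 0.2 kcal/mol, which counts as about the same.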